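Groups at the reacting atoms, straight off the drawing: `[CH:7]#[N+:6][CH2-:3].CS[C:2](C)=[CH2:8]>>CS[C@@:2]1(C)[CH2:3][N:6]=[CH:7][CH2:8]1`. As drawn, from left to right, this step is a 1,3-dipolar cycloaddition of a nitrile ylide to an alkene. In the ylide `[CH:7]#[N+:6][CH2-:3]`, C3 is a methylene end with the formal minus charge, bonded to N6, which has the formal plus charge. C7, with one hydrogen, is the other end, triple-bonded to N6. The alkene `[CH2:8]=[C:2](C)SC` has C2 as its substituted end: C2 carries a methyl group and a methylthio group, attached through sulfur. C8 is the unsubstituted methylene end. On the product side stands one neutral molecule, `CS[C@:2]1(C)[CH2:8][CH:7]=[N:6][CH2:3]1`, with a five-membered ring of C2, C3, N6, C7 and C8. C7-C8 is a new bond, joining the ylide's end with one hydrogen to the methylene end of the alkene. C3-C2 is the other new bond, joining the ylide's methylene carbon to the carbon with the two groups. C8-C2 drops to a single bond. The triple bond at N6 is a double bond in the product, and the formal charges are gone. C2 is a stereocentre in the product as drawn. All energies are electronic energies in the gas phase; a reaction energy is the difference between the separate, relaxed molecules of the two sides; both levels are run on one set of geometries, from B3LYP-D3(BJ)/def2-SVP. From B3LYP/def2-SVP to B3LYP-D3(BJ)/def2-SVP this step's reaction energy goes from -61.5 kcal/mol to -68.5 kcal/mol; the shift is -7.0 kcal/mol. Among the 262 steps counted for this class, the shift has a median of -7.4 kcal/mol, eight of ten from -9.0 kcal/mol to -6.1 kcal/mol; among those counted, this step lies inside that span. On a further step of the class, the estimate of the reaction energy at B3LYP-D3(BJ)/def2-SVP is the value at B3LYP/def2-SVP less 7.4 kcal/mol, with a margin of 1.6 kcal/mol, as far as that span reaches from the median; the margin is on the shift between the two levels alone, not on how accurate either level is. For this step the rule yields -61.5 kcal/mol less 7.4 kcal/mol, that is -68.9 kcal/mol, where B3LYP-D3(BJ)/def2-SVP gives -68.5 kcal/mol; the difference, 0.4 kcal/mol, is inside the margin.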